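Two bonds have to break and one has to form. In `N[NH:5]/[N:6]=[C:9](/[NH2:4])[CH3:8]` the hydrogen H5 stands on N5 and the methyl carbon C8 stands on C9. The N5-H5 bond breaks, the C8-C9 bond breaks, and the C8-H5 bond forms. The whole step is `N[NH:5]/[N:6]=[C:9](/[NH2:4])[CH3:8]>>[CH4:8].N/[N:5]=[N:6]/[C-:9]=[NH2+:4]`.

What leaves, and what stays? C8 takes H5 along and departs as methane, `C`. The rest is `N/[N:5]=[N:6]/[C-:9]=[NH2+:4]`, drawn with a negative formal charge on C9 and a positive one on N4. The N5-N6 bond, drawn single in the reactant, rises to a double bond, and so does C9-N4, while the N6-C9 double bond drops to a single bond.

How high is the saddle point of such a step, and what does the product side cost? An energy needs a convention: the level is B3LYP-D3(BJ)/def2-SVP in the gas phase and the energies are given in electronic energy, unless something else is named; a barrier is counted from the minimum at the reactant end of the path. The saddle point and the minima on both sides were optimised there, and every other level named below is a single point on those structures. For the climb the calculation gives a barrier of 73.6 kcal/mol in electronic energy above the minimum at the reactant end of the path at B3LYP-D3(BJ)/def2-SVP in the gas phase. Across the path it finds a reaction energy of 35.9 kcal/mol in electronic energy between the minima at the two ends of the path at B3LYP-D3(BJ)/def2-SVP in the gas phase.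

What does the dispersion term contribute? With the term left out, the result is a barrier of 73.5 kcal/mol in electronic energy above the minimum at the reactant end of the path at B3LYP/def2-SVP//B3LYP-D3(BJ)/def2-SVP in the gas phase. Between the two ends stands a reaction energy of 34.3 kcal/mol in electronic energy between the minima at the two ends of the path at B3LYP/def2-SVP//B3LYP-D3(BJ)/def2-SVP in the gas phase. On the difference, at B3LYP-D3(BJ)/def2-SVP, in electronic energy, the D3(BJ) dispersion term moves the barrier, counted from the minimum at the reactant end of the path, by 0.2 kcal/mol, which counts as about the same.

What does the next level say of the same step? The single points yield a barrier of 83.6 kcal/mol in electronic energy above the minimum at the reactant end of the path at M06-2X/def2-TZVP//B3LYP-D3(BJ)/def2-SVP in the gas phase, and for the two ends a reaction energy of 42.9 kcal/mol in electronic energy between the minima at the two ends of the path at M06-2X/def2-TZVP//B3LYP-D3(BJ)/def2-SVP in the gas phase. Against the geometry's own level, going from B3LYP-D3(BJ)/def2-SVP to M06-2X/def2-TZVP//B3LYP-D3(BJ)/def2-SVP, in electronic energy in the gas phase, raises the barrier, counted from the minimum at the reactant end of the path, by 9.9 kcal/mol.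

And the remaining level? Here the computed values are a barrier of 83.3 kcal/mol in electronic energy above the minimum at the reactant end of the path at ωB97M-V/def2-TZVP//B3LYP-D3(BJ)/def2-SVP in the gas phase and a reaction energy of 41.6 kcal/mol in electronic energy between the minima at the two ends of the path at ωB97M-V/def2-TZVP//B3LYP-D3(BJ)/def2-SVP in the gas phase. Set beside the starting level, going from B3LYP-D3(BJ)/def2-SVP to ωB97M-V/def2-TZVP//B3LYP-D3(BJ)/def2-SVP, in electronic energy in the gas phase, raises the barrier, counted from the minimum at the reactant end of the path, by 9.6 kcal/mol.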